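What happens along the path when these two molecules react: `C1CC(/[CH:6]=[S+:1]/[O-:7])C1.C[C:2]#[C:3]Br>>C[C:2]1=[C:3](Br)[O:7][S:1][C@@H:6]1C1CCC1`?

Let us take it slowly and begin at the reactant end, with nothing but the drawings in front of us. The reactant `C1CC(/[CH:6]=[S+:1]/[O-:7])C1` has a carbon, C6, that bears one hydrogen and a four-membered carbon ring. C6 is double-bonded to S1, and S1 is bonded to O7. The drawing puts a formal positive charge on S1 and a formal negative charge on O7. The other reactant, `C[C:2]#[C:3]Br`, holds a triple bond between C2 and C3; C2 bears a methyl group and C3 bears the bromine. Now compare the other side of the arrow. The product `CC1=C(Br)OS[C@@H]1C1CCC1` holds a five-membered ring.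

As drawn, from left to right, this step is a 1,3-dipolar cycloaddition of a sulfine (a thiocarbonyl oxide) to an alkyne.

Read atom by atom, the drawings tell us which bonds must change. C6-C2 forms, and O7-C3 forms. C6-S1 drops to a single bond. C2-C3 is a triple bond on the left of the arrow and a double bond on the right. The ring runs from C2 through C3, O7, S1 and C6 and back to C2.

What the drawings leave open is the path itself, and for that we turn to the calculation. Energies are given in electronic energy at B3LYP-D3(BJ)/def2-SVP in the gas phase, unless something else is named, and a barrier is counted from the complex of the two partners. Bond orders are Wiberg bond orders in the IAO basis.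

Keep your eye on two pairs of atoms, C6 with C2 and O7 with C3. In the calculation, 2% into the stretch of the path in which the bonds change, the electronic energy at B3LYP-D3(BJ)/def2-SVP in the gas phase stands at 10.0 kcal/mol above the complex of the two partners; C6-C2 is 2.68 Å long (bond order 0.06), O7-C3 is 2.57 Å long (0.06).

Where does the transition state lie? The transition state comes at 38% of the stretch of the path in which the bonds change. How high is it? The calculation finds an 18.3 kcal/mol barrier in electronic energy above the complex of the two partners at B3LYP-D3(BJ)/def2-SVP in the gas phase. Beside it stands a 26.2 kcal/mol barrier in electronic energy above the complex of the two partners at ωB97M-V/def2-TZVP//B3LYP-D3(BJ)/def2-SVP in the gas phase. How far along are the bond changes there? Judged by how far the bond changes have come, the transition state is early. How many stages does the path have? The path has a single stage.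

Do C6-C2 and O7-C3 change together or one after the other? C6-C2 reaches half of its change at 52% of the stretch of the path in which the bonds change, and O7-C3 reaches half of its change at 57% of that stretch.

Return now to the two pairs of atoms, C6 with C2 and O7 with C3. 51% into the stretch of the path in which the bonds change, the electronic energy at B3LYP-D3(BJ)/def2-SVP in the gas phase stands at 15.5 kcal/mol above the complex of the two partners; C6-C2 is 2.16 Å long (bond order 0.49), O7-C3 is 2.00 Å long (0.45).

The point at 51% of that stretch is not the path's end: its energy stands 78.6 kcal/mol above the minimum at the product end of the path. The path as a whole has a reaction energy in electronic energy between the minima at the two ends of the path at B3LYP-D3(BJ)/def2-SVP in the gas phase that comes to -63.1 kcal/mol. The def2-SVP basis is too small for the bonds of oxidised sulfur. B3LYP-D3(BJ)/def2-SVP puts this step's reaction energy too low: on the same geometries ωB97M-V/def2-TZVP gives -53.6 kcal/mol.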